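Question: what does the barrier of this step come to in two kinds of calculation on one set of geometries, where does the step stand among its like, and what is to be allowed for on a next step of its kind? In `C=C[C:5](N)([OH:2])[CH:3](C)[C:9](O)=[O:6]>>C=C[C:5](N)=[O:2].C[CH:3]=[C:9](O)[OH:6]`, C5 carries a vinyl group, an amino group and the hydroxyl oxygen O2, with H2 on it; its neighbour C3 carries a methyl group, a hydrogen and the carboxyl carbon C9, which bears a hydroxyl group and the carbonyl oxygen O6. This step is classed by the bonds that change in it: a hydrogen-oxygen bond forms, a carbon-carbon bond breaks, a hydrogen-oxygen bond breaks, a carbon-carbon single bond becomes a double bond, a carbon-oxygen single bond becomes a double bond and a carbon-oxygen double bond becomes a single bond; the other members are steps that start from one molecule, taken from two public data sets and computed anew, that share this pattern. Of a structure only the changing bonds, and which of them have an atom in common, decide on membership; 10 non-hydrogen atoms is the largest member's size.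

The reactant is a single carboxylic acid, and the step cuts it into two molecules. H2-O2 breaks and O6-H2 forms, which carries H2 from the hydroxyl group on C5 to the carbonyl oxygen of the acid group. C3-C5, the carbon-carbon bond that joins the two fragments, breaks. C5-O2 rises to a double bond, C9-C3 rises to a double bond, and C9-O6 drops to a single bond. The atoms O2, H2, O6, C9, C3 and C5 are the reacting atoms, and at the saddle point they form a ring of six atoms. One product is acrylamide, `C=C[C:5](N)=[O:2]`, whose C5 now bears a carbonyl oxygen in place of the hydroxyl group and has lost its bond to C3. The other product, `C[CH:3]=[C:9](O)[OH:6]`, has a new carbon-carbon double bond, with two hydroxyl groups on C9 and the methyl group and a hydrogen on C3.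

Gas phase, electronic energies, barriers from the minimum at the reactant end of the path; the geometries come from B3LYP-D3(BJ)/def2-SVP. At M06-2X/def2-TZVP this step's barrier is 25.9 kcal/mol, at ωB97M-V/def2-TZVP 28.4 kcal/mol: a move by +2.5 kcal/mol. The class's own record, 36 steps computed alike: a median move of +1.7 kcal/mol, eight of ten from +0.9 kcal/mol to +2.2 kcal/mol: this step lies over the upper end of that span. Take the barrier at M06-2X/def2-TZVP of a next step computed alike and add the median of its class; the barrier at ωB97M-V/def2-TZVP should lie within 0.8 kcal/mol of that: it held in eight of ten or more of these steps. This step's own two misses: 2.5 kcal/mol with nothing added, 0.8 kcal/mol with the median added (27.6 kcal/mol against 28.4 kcal/mol); the second is within the allowance; that allowance is the span's longer side from the median: a step can lie beyond the end nearer the median and within the allowance. This step belongs to the 36 steps counted.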